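`[H]/N=[C:2]1\[CH-:8][CH2:3][N+:9]1(N)N`

Which bonds have to be made and broken among N9, C3, C8 and C2? You start from the step as drawn: `[H]/N=[C:2]1\[CH-:8][CH2:3][N+:9]1(N)N>>[H]/N=[C:2](\[CH:8]=[CH2:3])[N:9](N)N`. A carbon-nitrogen bond breaks and a carbon-carbon single bond becomes a double bond: this pattern the step shares with the other members of its class, steps that start from one molecule, all from a public data set, all recomputed alike. Of a structure only the changing bonds, and which of them have an atom in common, decide on membership; 10 non-hydrogen atoms is the largest member's size.

Now read the reactant with me. It is a four-membered ring of C2, C8, C3 and N9. Outside the ring, C2 carries an imine: a double bond to a nitrogen that bears one hydrogen. C8 is the ring carbon next to C2, with one hydrogen and the formal negative charge. C3 is a methylene carbon lying between C8 and N9. And N9? It has four bonds, to C2, to C3 and to two amino groups, and it bears the formal positive charge, so the molecule as a whole is neutral. What must you cut? N9-C3 breaks, and that is the one bond lost; the step forms none. Then C8-C3 rises to a double bond. At the saddle point the reacting atoms form a ring of four atoms. What do you get? The product `[H]/N=[C:2](\[CH:8]=[CH2:3])[N:9](N)N` is an open chain with no formal charges: C2 now bears a vinyl group made of C8 and C3, and N9 has three bonds.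

Counted from the minimum at the reactant end of the path: electronic energies, gas phase, geometries from B3LYP-D3(BJ)/def2-SVP throughout. Between B3LYP-D3(BJ)/def2-SVP and ωB97M-V/def2-TZVP this step's barrier moves by +4.5 kcal/mol: from 13.7 kcal/mol to 18.2 kcal/mol. Over 87 steps of the class, computed alike, that change has a median of +2.2 kcal/mol; its middle eight tenths run from +0.6 kcal/mol to +4.3 kcal/mol: this step lies over the upper end of that span. For a next step computed alike expect the barrier at ωB97M-V/def2-TZVP within 2.1 kcal/mol of its barrier at B3LYP-D3(BJ)/def2-SVP plus the class's median: it held in eight of ten or more of these steps. This step's own barriers, 13.7 kcal/mol at B3LYP-D3(BJ)/def2-SVP and 18.2 kcal/mol at ωB97M-V/def2-TZVP, differ by 4.5 kcal/mol; the class's median added gives a sum of 15.9 kcal/mol, 2.3 kcal/mol away: outside the allowance. This step is one of the 87 steps counted.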